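Two methyl groups on one carbon and a methoxymethyl group on an alkyne carbon are what the drawn structures place at the reacting atoms: `C[C:4](C)=[C:1]=O.COC[C:7]#[CH:3]>>COC[C:7]1=[CH:3][C:1](=O)[C:4]1(C)C`. As drawn, from left to right, this step is a [2+2] cycloaddition of a ketene with an alkyne to a cyclobutenone.

The ketene, `C[C:4](C)=[C:1]=O`, is a chain of three heavy atoms, C4, C1 and oxygen, joined by two double bonds. C4 carries the two methyl groups and no hydrogen. C1 carries its two double bonds, to C4 and to oxygen, and no substituent of any kind. The alkyne, `COC[C:7]#[CH:3]`, is terminal: C3 bears a hydrogen, and C7 bears a methylene group, whose other bond runs to the oxygen of a methoxy group. That oxygen stands one atom away from C7 and is not a reacting atom. The two ketene carbons are unlike, the two alkyne carbons are unlike, and the drawing pairs them in one way. Two new bonds join the molecules: C4-C7 forms between the carbon with the methyl groups and the alkyne carbon with the methylene group, and C1-C3 forms between the central ketene carbon and the alkyne carbon with the hydrogen. Within each molecule one bond changes: C4-C1 drops to a single bond, and C3-C7 drops from a triple to a double bond. No bond breaks as drawn, and the carbon-oxygen double bond at C1 stays as it is. The product, `COC[C:7]1=[CH:3][C:1](=O)[C:4]1(C)C`, holds a new ring of four carbons, running C1, C3, C7, C4. In it C1 is a ring carbonyl carbon, C3 bears its hydrogen, C7 bears the methoxymethyl group, and C4 bears the two methyl groups.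

Geometries from B3LYP-D3(BJ)/def2-SVP; on them electronic energies in the gas phase, barriers from the separated molecules. Between B3LYP/def2-SVP and B3LYP-D3(BJ)/def2-SVP this step's barrier moves by -7.3 kcal/mol: from 25.1 kcal/mol to 17.8 kcal/mol. In its class, 51 steps computed alike, the same change comes to -6.5 kcal/mol in the median and to between -8.1 kcal/mol and -4.7 kcal/mol in eight of ten: this step lies inside that span. In eight of ten or more of these steps the class's median, added to the barrier at B3LYP/def2-SVP, gave the barrier at B3LYP-D3(BJ)/def2-SVP to within 1.8 kcal/mol: on a next step of the class computed alike allow for that much. For this step too the sum came within the allowance: 18.6 kcal/mol, 0.8 kcal/mol from its barrier at B3LYP-D3(BJ)/def2-SVP; with nothing added the two barriers lie 7.3 kcal/mol apart; this step is itself among the 51 steps counted.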